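`C[N:3]=[N+:6]=[N-:8].COC(=O)[C:4](CO)=[CH2:5]`

Two bonds have to be made here: N3-C4 forms and N8-C5 forms, and each joins an end of one molecule to an end of the other. Nothing has to be broken outright: N3-N6 drops to a single bond and C4-C5 drops to a single bond, and both stay on as links in the new ring. The whole change as drawn is `C[N:3]=[N+:6]=[N-:8].COC(=O)[C:4](CO)=[CH2:5]>>COC(=O)[C@@:4]1(CO)[N:3](C)[N:6]=[N:8][CH2:5]1`.

One molecule is methyl azide, `C[N:3]=[N+:6]=[N-:8]`, an unbranched chain of three nitrogens. N3 carries the methyl group and is joined by a double bond to N6, which bears the formal positive charge. N6 is joined by a double bond to N8, the bare end of the chain, which bears the formal negative charge.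

The other molecule is `COC(=O)[C:4](CO)=[CH2:5]`, a methyl ester of acrylic acid with a hydroxymethyl group on its inner carbon. C4 is that inner carbon of the double bond, and it carries both groups: the methyl ester group, through its carbonyl carbon, and the hydroxymethyl group. C5 is a methylene end with two hydrogens and no other group.

The product, `COC(=O)[C@@:4]1(CO)[N:3](C)[N:6]=[N:8][CH2:5]1`, is a triazoline. Its ring has five atoms, three nitrogens in a row and two carbons. Going round from C4, the ring atoms are N3, N6, N8 and C5. The methyl group stays on N3, which is now bonded to that methyl carbon, C4 and N6. The ring's double bond lies between N6 and N8, where the azide has one as drawn too. C5 stays a methylene, now in the ring between C4 and N8. The ester group and the hydroxymethyl group both stay on C4, which has four different neighbours and is drawn with one configuration.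

47 reactions that we have computed ourselves make up a card of this reaction's class: each, as drawn, a 1,3-dipolar cycloaddition of an azide to an alkene, each with a path that joins its two ends; all of them are computed here along the path that bonds the substituted carbon of the alkene to the substituted nitrogen of the azide, and pair an azide with a 1,1-disubstituted alkene; the same holds of this reaction, which is not one of them. The level is ωB97M-V/def2-TZVP//B3LYP-D3(BJ)/def2-SVP in the gas phase, the energies are electronic, and a barrier counts from the separated molecules. On the card the middle eight tenths of the barriers run from 16.1 kcal/mol to 21.1 kcal/mol, around a median of 18.1 kcal/mol: that median is the estimate for this reaction. Tried on its own members, each left out in turn, the median of the others misses the calculated barrier by 2.1 kcal/mol on the mean; 57% of these estimates lie within two kcal/mol. Computed for this reaction itself, the barrier is 16.0 kcal/mol. That lies at the lower edge of the span of the card's middle eight tenths. The estimate is 2.1 kcal/mol too high; this miss is about as large as the card's mean error, 2.1 kcal/mol. At the saddle point, for N3-C4 the card's middle eight tenths run from 2.15 Å to 2.27 Å; the median of all, 2.20 Å, is the estimate; the calculated length, 2.18 Å, lies 0.02 Å from it; for N8-C5 the card's middle eight tenths run from 1.99 Å to 2.12 Å; the median of all, 2.06 Å, is the estimate; the calculated length, 2.02 Å, lies 0.04 Å from it. Which of the two forming bonds is the longer, the estimate has right: N3-C4. As judged by how far its bonds have changed, the saddle point is early.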